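`[CH:8]#[N+:1][O-:9].FC(F)[C:7](C1CC1)=[O:4]`

What does one methyl group on C8 change in this ring closure: the barrier alone, or also the charges and bonds at the transition state?

The hydrogen member is drawn as `[CH:8]#[N+:1][O-:9].FC(F)[C:7](C1CC1)=[O:4]>>FC(F)[C@:7]1(C2CC2)[O:9][N:1]=[CH:8][O:4]1`. Here `[CH:8]#[N+:1][O-:9]` meets the ketone `[O:4]=[C:7](C(F)F)C1CC1`, whose C7 bears a cyclopropyl ring and a difluoromethyl group. Two bonds form, C8-O4 and O9-C7, and the product `FC(F)[C@@:7]1(C2CC2)[O:4][CH:8]=[N:1][O:9]1` holds a five-membered ring of C7, O9, N1, C8 and O4. As drawn, N1 and O9 carry formal plus and minus charges on the left side and none on the right. O4-C7 drops to a single bond, and the triple bond C8-N1 ends as a double bond.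

The methyl member has `C[C:8]#[N+:1][O-:9]` in place of `[CH:8]#[N+:1][O-:9]`, with the same ketone. The group that varies sits directly on C8, an atom that takes on a new bond in this step. Three questions stand open. What does the group do to the barrier? What happens at C8 and at the new bond that this carbon makes? Does anything change at the other end of the forming ring?

Energies are given in electronic energy at ωB97M-V/def2-TZVP//B3LYP-D3(BJ)/def2-SVP in the gas phase and a barrier is counted from the separated molecules, unless something else is named. For this pair, from the hydrogen member to the methyl member the barrier in electronic energy above the separated molecules at ωB97M-V/def2-TZVP//B3LYP-D3(BJ)/def2-SVP in the gas phase goes down by 5.0 kcal/mol, from 15.0 kcal/mol to 10.0 kcal/mol.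

Now the transition states. At the saddle point of each member the reacting atoms form a ring of five atoms. Bond orders are Wiberg bond orders in the IAO basis and charges are IAO charges, at B3LYP-D3(BJ)/def2-SVP. As for the position along the path, the transition state is early in both members.

The bond to ask about next is C8-O4, which closes on the carbon that carries the varied group. In the charge on that carbon, the charge on C8 at the transition state of the hydrogen member, 0.00 e, is more negative than that at the transition state of the methyl member, 0.19 e. At O4, the other atom of this new bond, the charge on O4 at the transition state of the methyl member, -0.45 e, is more negative than that at the transition state of the hydrogen member, -0.42 e.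

Then comes O9-C7, the new bond at the ketone's carbon, and with it the question of how far each of the two new bonds has come. The two members are about the same in the share of its change in bond order that C8-O4 has made, the share of its change in bond order that O9-C7 has made, the charge on O9 and the charge on C7, all at the transition state. As for the balance between the two, C8-O4 and O9-C7 are about equally far along at the transition state of the hydrogen member.

The step ends in the five-membered ring of each product, `CC1=NO[C@](C(F)F)(C2CC2)O1` for the methyl member. The reaction energy in electronic energy between the separate, relaxed molecules of the two sides at ωB97M-V/def2-TZVP//B3LYP-D3(BJ)/def2-SVP in the gas phase for the methyl member, -40.7 kcal/mol, is lower than that for the hydrogen member, -37.9 kcal/mol.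

How far does the effect on the barrier hang on the level of theory? The barrier in electronic energy above the separated molecules at B3LYP-D3(BJ)/def2-SVP in the gas phase for the methyl member, 8.2 kcal/mol, is lower than that for the hydrogen member, 12.6 kcal/mol.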